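Which bonds have to be made and broken in `C[C:4](=[CH2:2])[N-:1][N+:9]#[C:6]C(F)F>>C[C:4]1=[N:1][N:9]=[C:6](C(F)F)[CH2:2]1`? One bond forms, C6-C2, and none breaks.

The step drawn here, read from left to right, is a 1,5-electrocyclisation of an N-vinyl nitrile imine.

What is the molecule on the left? It is an open chain with a formal negative charge on N1 and a formal positive charge on N9. The double bond C4-C2 stands at one end of the chain, and the triple bond C6-N9 stands at the other.

What is the molecule on the right? It is a five-membered ring with two neighbouring nitrogen atoms, and it carries no formal charges.

What becomes of the drawn bonds beside the new one? C4-C2 drops to a single bond. N1-C4 rises to a double bond. C6-N9, triple in the reactant, is a double bond in the product.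

What sits at the reacting atoms? C2 is a methylene end with two hydrogens. C6 bears the difluoromethyl group, and a methyl group stands on C4.

The class is one in which one molecule becomes another; a reaction energy here is the product side's energy less the reactant side's, taken between the reactant and the product, each at its lowest located minimum; energies, geometries and harmonic frequencies alike come from B3LYP-D3(BJ)/def2-SVP, gas phase.

This step's reaction energy is -43.5 kcal/mol in electronic energy and -42.5 kcal/mol with zero-point energy: a correction of +1.0 kcal/mol.

Every vibration keeps some energy even at absolute zero, its zero-point energy; as many molecules leave as entered, and what changes is how stiff the vibrations are.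

Across all classes, over 14,077 computed steps in which one molecule becomes another (none larger than 26 non-hydrogen atoms), the corrections have their median at 0.0 kcal/mol; -0.9 kcal/mol to +1.8 kcal/mol holds four in five; without a class to go by, the estimate is the electronic reaction energy itself, give or take 1.8 kcal/mol.

+1.5 kcal/mol is the median correction of 133 counted steps of this one class; four in five of them lie from +1.2 kcal/mol to +1.7 kcal/mol; this step's own correction lies under that range.

For a further step of the class: add 1.5 kcal/mol to its electronic reaction energy to obtain the one with zero-point energy; margin 0.3 kcal/mol, that range's farthest reach from its median; the margins told here describe the correction's spread, not the reaction energy's accuracy.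

This step by the coarser rule: -43.5 kcal/mol unchanged, against -42.5 kcal/mol from the calculation, a gap of 1.0 kcal/mol, inside that rule's margin of 1.8 kcal/mol.

The class's rule on this step: -43.5 kcal/mol plus 1.5 kcal/mol gives -42.0 kcal/mol, 0.5 kcal/mol from the computed -42.5 kcal/mol, outside the class's margin of 0.3 kcal/mol; of the two the class's rule lands nearer. With the geometries unchanged, a better level, ωB97M-V/def2-TZVP, gives this step an electronic reaction energy of -55.6 kcal/mol.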